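The question: for the step `C=C/[CH:3]=[N+:4](/C)[CH2-:7].FC(F)(F)[CH:5]=[CH2:9]>>C=C[C@H:3]1[N:4](C)[CH2:7][C@H:5](C(F)(F)F)[CH2:9]1`, how high is the barrier, how long are the two forming bonds at the transition state, and how far along is that transition state?

On seeing the structures, the forecaster reasoned that the only substituent on the unit C3, N4 and C7, besides the methyl group on N4, is a vinyl group on C3, and that this unit should therefore be a high-lying donor.

As drawn, from left to right, this step is a 1,3-dipolar cycloaddition of an azomethine ylide to an alkene.

Partner A is `C=C/[CH:3]=[N+:4](\[CH2-:7])C`, which bears C3, N4 and C7, and partner B is `[CH2:9]=[CH:5]C(F)(F)F`, which bears C5 and C9.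

The drawing gives the following atoms. C3 carries the vinyl group. N4 carries the methyl group and the formal positive charge. C7 is a methylene end with the formal negative charge. On the alkene, C5 carries the trifluoromethyl group and C9 is the terminal methylene. Two bonds form, C3-C9 and C7-C5, so a five-membered ring closes through C3, N4, C7, C5 and C9. C3-N4 drops to a single bond, and so does C9-C5.

The forecaster expected the trifluoromethyl group to lower the acceptor orbital of partner B, so the orbital gap should be small. That small gap should make for a low barrier. The forecaster reasoned that partner B is no strongly activated acceptor, so the barrier should stay clear of zero. From this the forecaster inferred a figure for the barrier in free energy.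

The two distances came next. The forecaster reasoned that C9 is the electron-poor terminal end of the alkene, and that C3 should meet it readily. C3-C9 was thus expected to be the more advanced bond. The forecaster reasoned that C7-C5 joins the best nucleophilic carbon to the carbon bearing the trifluoromethyl group, and that this bond should stay the longer one. Last came the look of the transition state. The forecaster reasoned that so easy a reaction should reach it while both distances are still long, which would place it early.

Now to the calculation. Unless something else is named, barriers are counted from the complex of the two partners and given in free energy (low modes after Grimme, 1 atm), in the gas phase, at ωB97M-V/def2-TZVP//B3LYP-D3(BJ)/def2-SVP.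

In the frontier orbitals the calculation places the HOMO of partner A at -4.2 eV at B3LYP-D3(BJ)/def2-SVP and the LUMO of partner A at -0.9 eV at B3LYP-D3(BJ)/def2-SVP. Opposite them stand the HOMO of partner B at -8.4 eV at B3LYP-D3(BJ)/def2-SVP and the LUMO of partner B at -0.9 eV at B3LYP-D3(BJ)/def2-SVP. Between the two partners, the gap from the HOMO of partner B to the LUMO of partner A at B3LYP-D3(BJ)/def2-SVP, 7.5 eV, is larger than the gap from the HOMO of partner A to the LUMO of partner B at B3LYP-D3(BJ)/def2-SVP, 3.4 eV.

The height of the step is the next matter. The path runs in one stage. Level after level on the same structures (the saddle point and the minima on both sides, from B3LYP-D3(BJ)/def2-SVP), the barrier in free energy (low modes after Grimme, 1 atm) above the complex of the two partners in the gas phase reads 3.7 kcal/mol at B3LYP-D3(BJ)/def2-SVP, 3.3 kcal/mol at B3LYP-D3(BJ)/6-31G(d), 4.8 kcal/mol at ωB97X-D/6-311+G(d,p), 4.2 kcal/mol at ωB97X-D/def2-SVP and 4.2 kcal/mol at ωB97M-V/def2-TZVP. The blind forecast of 13.0 kcal/mol for the barrier in free energy (low modes after Grimme, 1 atm) above the complex of the two partners at ωB97M-V/def2-TZVP//B3LYP-D3(BJ)/def2-SVP in the gas phase turned out 8.8 kcal/mol too high.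

Over the whole step the calculation has a -54.5 kcal/mol reaction energy at ωB97M-V/def2-TZVP//B3LYP-D3(BJ)/def2-SVP in the gas phase, in free energy (low modes after Grimme, 1 atm), between the minima at the two ends of the path.

The geometry of the saddle point answers the question on distances, one bond at a time. The optimised structure has a C3-C9 distance of 2.48 Å at the transition state, against a C3-C9 distance of 1.56 Å at the product end of the path. The blind forecast of 2.22 Å for C3-C9 at the transition state turned out 0.26 Å too short.

The other forming bond shows a C7-C5 distance of 2.43 Å, against a C7-C5 distance of 1.56 Å at the product end of the path. The blind forecast of 2.40 Å for C7-C5 at the transition state turned out 0.03 Å too short, which counts as a hit.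

The last question is how far the bonds have come. Bond orders are Wiberg bond orders in the IAO basis and charges are IAO charges, at B3LYP-D3(BJ)/def2-SVP. The two new bonds carry C3-C9 with a bond order of 0.25 at the transition state and C7-C5 with a bond order of 0.25. The bonds of the two partners stand at C3-N4 with a bond order of 1.27, C9-C5 with a bond order of 1.63 and N4-C7 with a bond order of 1.36. Across the gap between the molecules, partner A has given up 0.18 e of charge at the transition state, and partner B has taken up 0.18 e of charge at the transition state. In terms of progress, C3-C9 has made 21% of its change in bond order at the transition state, and C7-C5 has made 22% of its change in bond order. At the transition state, C7-C5 and C3-C9 are about equally far along. The blind forecast that the transition state would be early holds: this is an early transition state.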